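What has to happen to the bonds in `CCC(=O)c1ccc(/[N:6]=[C:8](\C)[N:5]=[N+:1]=[N-:3])cc1>>CCC(=O)c1ccc(-[n:6]2[c:8](C)[n:5][n:1][n:3]2)cc1`, and what stands at the atoms that take part?

As drawn, from left to right, this step is an azide-tetrazole ring closure.

One bond has to be made, N6-N3, and no drawn bond has to break. Take the two ends of that new bond in the reactant, one at a time. N6 is the imine nitrogen: it carries the benzene ring on one side and a double bond to C8 on the other. N3 is the terminal nitrogen of the azide chain, which starts at C8 and runs through N5 and N1 to N3. Along that chain, N5 has a single bond to C8 and a double bond to N1, and N1-N3 is drawn as a double bond, with a formal plus charge on N1 and a formal minus charge on N3. C8 holds N6, N5 and a methyl group. The benzene ring bears a propanoyl group para to N6. In the product, N6-N3 closes a five-membered ring, the tetrazole, and both formal charges are gone. Written with localised bonds, that ring has N6-C8 and N5-N1 as bonds that drop to single bonds and C8-N5 as a bond that rises to a double bond.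

One level serves throughout, B3LYP-D3(BJ)/def2-SVP, and the energies are electronic; every structure stays as optimised in the gas phase; a solvent model changes the energy alone; every barrier is taken from the reactant at its lowest located minimum. From the gas phase to a conductor-like polarizable continuum model of toluene this step's barrier goes from 16.0 kcal/mol to 15.7 kcal/mol, and the shift is -0.3 kcal/mol. Among the steps counted for the class, 414 in all, the shift of the barrier has -0.6 kcal/mol as its median and -0.9 kcal/mol to -0.2 kcal/mol as the span of eight in ten; this step belongs to those counted and lies within that span. If a further step of this class is in question, to get the barrier in the conductor-like model of toluene, take 0.6 kcal/mol off the one in the gas phase; the margin on that is 0.4 kcal/mol (so far does the span reach from its median); the margin takes up the spread of the shift: how near a continuum model comes to a real solvent is another matter; the margin of this class is larger than half of its median shift (0.4 kcal/mol against 0.6 kcal/mol): in eight of ten counted steps the barrier shifts the same way, by -0.9 kcal/mol at one end and -0.2 kcal/mol at the other. Carried out on this step, the rule gives 16.0 kcal/mol less 0.6 kcal/mol, that is 15.4 kcal/mol, while the conductor-like model of toluene gives 15.7 kcal/mol, so that 0.3 kcal/mol lies between the two, inside the margin; the barrier in the gas phase, left as it is, lies just as far from the value computed in the conductor-like model of toluene, 0.3 kcal/mol.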